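The groups at the reacting atoms can be read off the step as drawn: `COc1ccccc1[C:9]1=[CH:2][CH2:6]C[CH2:7]1>>COc1ccccc1[C:9]1=[CH:7]C[CH:6]=[CH:2]1.[H][H]`. As drawn, from left to right, this step is a loss of dihydrogen from a five-membered ring (a 1,4-elimination across the ring). The reactant, `COc1ccccc1[C:9]1=[CH:2][CH2:6]C[CH2:7]1`, is a cyclopentene with an ortho-methoxyphenyl group on one alkene carbon. That carbon is C9, and its partner in the double bond is C2, which carries one hydrogen. The two carbons that give up hydrogen are C6, bonded to C2, and C7, bonded to C9, so the aryl-bearing carbon stands next to one of them. Each of C6 and C7 holds two hydrogens in the reactant and is also bonded to the one unlabelled methylene group of the ring. Neither bears a substituent other than hydrogen. H6 sits on C6 and H7 on C7. The product side holds two molecules: `COc1ccccc1[C:9]1=[CH:7]C[CH:6]=[CH:2]1`, a cyclopentadiene with the ortho-methoxyphenyl group on C9, and dihydrogen, `[H][H]`. H6-C6 breaks, C7-H7 breaks, and H6-H7 forms. In the ring, C6-C2 rises to a double bond, C9-C7 rises to a double bond, and C2-C9 drops to a single bond. The diene unit of the product runs through C6, C2, C9 and C7, with the aryl group on an inner carbon of that unit. The energies are electronic, in the gas phase; one set of geometries, optimised at B3LYP-D3(BJ)/def2-SVP, serves both levels; each reaction energy is taken between the separate, relaxed molecules of the two sides. This step's reaction energy is 31.9 kcal/mol at B3LYP/def2-SVP and 33.4 kcal/mol at B3LYP-D3(BJ)/def2-SVP, a shift of +1.5 kcal/mol. For this class (210 counted steps), the shift has its median at +1.7 kcal/mol; +1.4 kcal/mol to +2.1 kcal/mol holds eight of ten; this step, one of those counted, lies inside that span. As to a further step of the class, the class's rule gives its reaction energy at B3LYP-D3(BJ)/def2-SVP as the one at B3LYP/def2-SVP plus 1.7 kcal/mol; the margin is 0.4 kcal/mol, that span's farthest reach from its median; it is the shift's spread that the margin measures: how near either level comes to the true value is another matter. Worked on this step, 31.9 kcal/mol plus 1.7 kcal/mol makes 33.6 kcal/mol, against 33.4 kcal/mol at B3LYP-D3(BJ)/def2-SVP; 0.2 kcal/mol apart, inside the margin.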